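Student: How much does it cost this amine to close a ring on its own bromide-bearing chain?

Tutor: What does the structure at the top of the barrier look like, and how high is that barrier? Begin with the drawing: `c1c(C)c(Cn2c(ncc2)C[N:8](CCC[CH2:1][Br:7])C(C)C)ccc1>>[N+:8]1(C(C)C)(CCC[CH2:1]1)Cc1n(ccn1)Cc1ccccc1C.[Br-:7]`.

The drawing shows a ring closure in which an amine drives out bromide from its own chain.

One bond forms, N8-C1, and one breaks, C1-Br7. In the reactant N8 carries three groups: an isopropyl group, a methylene that links it to the imidazole ring, and the four-carbon chain with C1 as its terminal carbon. C1 bears two hydrogens, Br7 and the rest of the chain. In the product N8 has four bonds to carbon and a formal positive charge, and Br7 is a bromide anion. The new ring holds five atoms.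

Now the open questions. How close are N8 and C1 at the saddle point, and how far has Br7 moved off C1? For reference, the calculation gives a C1-Br7 separation of 1.95 Å at the start of the path and N8-C1 measuring 1.54 Å at the product end of the path. The saddle point shows lengths of 2.08 Å for N8-C1 and 2.48 Å for C1-Br7 in the transition structure.

How much of each bond is present in that structure? Here the bond orders are of Wiberg's kind, computed with GFN2-xTB. The saddle point has N8-C1 with a bond order of 0.31 at the saddle point and C1-Br7 with a bond order of 0.56.

That leaves the energy: how large is the barrier, and where does the step finish? For the energies, gas-phase electronic energy is meant, measured from the starting minimum, where nothing else is named.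

A neural network potential named OrbMol v2 supplied both geometries and energies.

The calculation puts this ring closure at a 23.8 kcal/mol barrier. For the overall step it gives a -6.6 kcal/mol reaction energy, between the path's two minima, where the products stay together as an ion pair. The path began from one initial conformer. The potential stands in for ωB97M-V in def2-TZVPD.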